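Start with the groups at the reacting atoms, and read them off this reaction: `C/[N:4]=[N+:5](\C)[N-:1]c1ccc(Br)cc1.C[C:2]#[CH:8]>>C[N:4]1[N:5](C)[N:1](c2ccc(Br)cc2)[CH:8]=[C:2]1C`. The step drawn here, read from left to right, is a 1,3-dipolar cycloaddition of an azimine to an alkyne. What do you see on the azimine `C/[N:4]=[N+:5](\C)[N-:1]c1ccc(Br)cc1`? Its backbone is a chain of three nitrogens, N4 to N5 to N1. N4 carries a methyl group and is drawn with a double bond to N5. N5 carries a second methyl group and the formal positive charge. N1 carries the formal negative charge and a benzene ring with a bromine opposite the point of attachment. And the other partner, `C[C:2]#[CH:8]`? This is propyne, with a triple bond between C2 and C8. C2 carries a methyl group, and C8 carries a hydrogen.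

Which atoms have to meet? Read the labels on the two sides. N4 binds C2, the alkyne carbon with the methyl group, and N1 binds C8, the alkyne carbon with the hydrogen. So two bonds form, N4-C2 and N1-C8, and each end of the nitrogen chain is tied to one end of the alkyne. What becomes of the bonds already there? N4-N5 drops to a single bond, and C2-C8 goes from triple to double. N5-N1 is drawn single on both sides. What do you get? The product `C[N:4]1[N:5](C)[N:1](c2ccc(Br)cc2)[CH:8]=[C:2]1C` is a five-membered ring of three nitrogens and two carbons, drawn with no formal charges, and its one double bond lies between the two carbons.

Geometries from B3LYP-D3(BJ)/def2-SVP; on them electronic energies in the gas phase, barriers from the separated molecules. Between B3LYP-D3(BJ)/def2-SVP and B3LYP-D3(BJ)/def2-TZVP this step's barrier moves by +3.8 kcal/mol: from 14.8 kcal/mol to 18.6 kcal/mol. The 255 steps of its class computed alike show +5.2 kcal/mol in the median for that change, eight of ten between +3.7 kcal/mol and +6.3 kcal/mol: this step lies inside that span. In eight of ten or more of these steps the class's median, added to the barrier at B3LYP-D3(BJ)/def2-SVP, gave the barrier at B3LYP-D3(BJ)/def2-TZVP to within 1.5 kcal/mol: on a next step of the class computed alike allow for that much. This step's own sum, 20.0 kcal/mol, misses its barrier at B3LYP-D3(BJ)/def2-TZVP by 1.4 kcal/mol: within the allowance.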